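`C[C@@H:2]([O:6]N)[C@@H:3](C)[O:8]N`

Let us draw the ring in which everything changes: four atoms, C2, O6, C3 and O8, with the two carbons facing each other and an oxygen on either side. The whole step, with labels, is `C[C@@H:2]([O:6]N)[C@@H:3](C)[O:8]N>>C[C@H:2]([O:8]N)[C@H:3](C)[O:6]N`. In the reactant `C[C@@H:2]([O:6]N)[C@@H:3](C)[O:8]N`, C2 and C3 are bonded neighbours; each carries a methyl group, a hydrogen and an oxygen, and each of these oxygens bears an amino group. O6 sits on C2 and O8 sits on C3. In the product `C[C@H:2]([O:8]N)[C@H:3](C)[O:6]N` the two oxygens have swapped carbons, and both stereocentres are drawn inverted.

So we count four bonds. C2-O6 breaks and C3-O8 breaks; C3-O6 forms and C2-O8 forms. The bond between C2 and C3 stays, and so do the two bonds from oxygen to nitrogen. The groups on the two carbons are the same, and so are the groups on the two oxygens.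

What do we want to know about the saddle point? How long are the four carbon-oxygen contacts there? Do the two breaking bonds differ from each other, and how do they stand against the two forming ones?

We begin with distances, where the calculation gives 2.09 Å for C3-O6 and 2.09 Å for C2-O8 and 2.09 Å for C3-O8 and 2.09 Å for C2-O6 at the transition state. Every edge between a carbon and an oxygen in our ring therefore gets the same figure on the whiteboard.

Distance alone does not tell us how much bonding is there, and for that we need a convention: bond orders are Wiberg bond orders in the IAO basis and charges are IAO charges, at B3LYP-D3(BJ)/def2-SVP on the data set's geometries. For the breaking pair the calculation finds that the bond order of C3-O8 at the transition state, 0.29, and that of C2-O6, 0.29, are about the same. For the forming pair, the bond order of C3-O6 at the transition state, 0.29, and that of C2-O8, 0.29, are about the same. How far has each bond come in its own change? On the bonds at C3: C3-O8 stands at 72% of its change in bond order at the transition state, and C3-O6 stands at 29% of its change in bond order. Between the two kinds of bond, at the transition state, C2-O8 is less advanced than C2-O6. Averaged over the ring, the four forming and breaking bonds have made 50% of their change in bond order on average at the transition state, and the saddle point is central.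

Where does the electron density sit in this ring? The calculation puts a charge of -0.47 e on O6 at the transition state and a charge of 0.12 e on C2.

Now we ask how high this lies. For the energies, barriers are counted from the reactant as the data set optimised it on its own; unless something else is named they are given in electronic energy, in the gas phase, at B3LYP-D3/TZVP. The RGD1 data set reports no path followed from this saddle point at a DFT level; it assigned the saddle point to this reaction with a trained classifier; the energies, at B3LYP-D3/TZVP, are the set's own, and the bond orders and charges are ours, at B3LYP-D3(BJ)/def2-SVP on the set's geometries. The calculation gives a barrier of 64.5 kcal/mol in electronic energy at B3LYP-D3/TZVP in the gas phase (above the reactant as the data set optimised it on its own). How do the two sides compare? We obtain a reaction energy in electronic energy at B3LYP-D3/TZVP in the gas phase (between the molecules of the two sides, each as the data set optimised it on its own) that comes to 0.0 kcal/mol. For the way back the calculation gives a reverse barrier of 64.5 kcal/mol in electronic energy at B3LYP-D3/TZVP in the gas phase (above the product as the data set optimised it on its own).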